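`CC(C)(C)[C:7](=O)[O:4]/[C:9](C)=[N:5]/C`

N5-C7 forms and O4-C7 breaks, read straight off the drawing: `CC(C)(C)[C:7](=O)[O:4]/[C:9](C)=[N:5]/C>>CC(C)(C)[C:7](=O)[N:5](C)[C:9](C)=[O:4]`. The step drawn here, read from left to right, is a Mumm rearrangement.

Reactant, `C/[N:5]=[C:9](\C)[O:4][C:7](=O)C(C)(C)C`: an open-chain molecule in which one oxygen, O4, bridges two carbons. On one side of O4 sits C7, a carbonyl carbon carrying a tert-butyl group. On the other side sits C9, which carries a methyl group and is double-bonded to N5. N5 carries a methyl group of its own and has no bond to C7 yet. Product, `C[C:9](=[O:4])[N:5](C)[C:7](=O)C(C)(C)C`: an imide, with N5 bonded to three carbons, namely its methyl carbon, C7 and C9. N5-C7 is the new bond, and O4-C7 is gone. C7 passes from O4 to N5, taking its tert-butyl group and its carbonyl oxygen with it. O4 and N5 are both bonded to C9 on each side of the arrow, so C7 shifts between two neighbours of one carbon. C9-O4 rises to a double bond, and C9-N5 drops to a single bond. Note for later: the carbonyl oxygen on C9 in the product is O4, the former bridge, and the one on C7 is a separate, unlabelled oxygen.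

All energies are electronic energies in the gas phase; by reaction energy is meant the difference between the reactant and the product, each at its lowest located minimum; one set of geometries, optimised at B3LYP-D3(BJ)/def2-SVP, serves both levels. From B3LYP/def2-SVP to B3LYP-D3(BJ)/def2-SVP this step's reaction energy goes from -9.2 kcal/mol to -11.9 kcal/mol; the shift is -2.7 kcal/mol. Within the class, over 147 counted steps, shifts run from -3.3 kcal/mol to -1.1 kcal/mol in eight cases of ten, with a median of -2.5 kcal/mol; this step, one of those counted, lies inside that span. With a further step of this class in hand, the class's rule gives its reaction energy at B3LYP-D3(BJ)/def2-SVP as the one at B3LYP/def2-SVP less 2.5 kcal/mol, usually to within 1.4 kcal/mol (how far the span above reaches from its median); that margin is on the change of level alone. Worked on this step, -9.2 kcal/mol less 2.5 kcal/mol makes -11.7 kcal/mol; the calculation at B3LYP-D3(BJ)/def2-SVP has -11.9 kcal/mol, a gap of 0.2 kcal/mol, inside the margin.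

How often such an estimate holds was counted on some computed cases of the class; for further cases it may hold less often.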